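`CC(=O)O[C@:2]1(C)[CH2:7][CH:3]=[N:4]1>>CC(=O)O/[C:2](C)=[N:4]/[CH:3]=[CH2:7]`

`CC(=O)[C@:2]1(C)[CH2:7][CH:3]=[N:4]1>>CC(=O)/[C:2](C)=[N:4]/[CH:3]=[CH2:7]`

Each of the two reactions drawn here, read from left to right, is a four-electron ring opening of a 1-azetine.

What stays the same in both reactions is the ring and what happens to it. Each reactant is a four-membered ring of three carbons and one nitrogen. In that ring, C2 is joined to C7 and to N4, C7 to C3, and C3 to N4 by a double bond; C2 also carries a methyl group in both molecules. In the acetoxy member and the acetyl member alike, C7-C2 breaks and the ring opens. C7-C3 rises to a double bond, N4-C2 rises to a double bond, and C3-N4 drops to a single bond. The one group that is changed sits on C2, an atom that loses a bond: the acetoxy member has an acetoxy group there, bound through its single-bonded oxygen, and the acetyl member has an acetyl group, bound through its carbonyl carbon. Each product is an open chain in which N4 links the vinyl group of C3 and C7 to C2, which keeps its methyl group and the group that varies.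

Gaps of 1.0 kcal/mol or less are left uncalled; both levels use one set of geometries, optimised at B3LYP-D3(BJ)/def2-SVP; all barriers here are electronic energies in the gas phase; a barrier means, for both members, the height above the reactant at its lowest located minimum.

For the acetoxy member the barrier at B3LYP/def2-SVP is 28.8 kcal/mol, for the acetyl member it is 34.1 kcal/mol: the two lie 5.3 kcal/mol apart, and the acetoxy member has the lower barrier.

The barriers at B3LYP-D3(BJ)/def2-SVP are 28.8 kcal/mol for the acetoxy member and 34.0 kcal/mol for the acetyl member: the acetoxy member has the lower barrier, by 5.2 kcal/mol.

Between B3LYP/def2-SVP and B3LYP-D3(BJ)/def2-SVP the two barriers move by 0.0 kcal/mol (the acetoxy member) and -0.1 kcal/mol (the acetyl member); with its sign, as the acetyl member's barrier less the acetoxy member's, the gap reads +5.3 kcal/mol and then +5.2 kcal/mol: a move of 0.1 kcal/mol.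

Among 399 counted pairs that 336 reactions of the class form, a gap moves by 0.2 kcal/mol in the median where a barrier moves by 0.3 kcal/mol (sizes alone), and by 0.8 kcal/mol or less in eight pairs of ten; of the 266 pairs whose gap is called at B3LYP/def2-SVP, the order at B3LYP-D3(BJ)/def2-SVP is the same in 254, the reverse in none and too close to call in 12; this pair is among those counted.

Turning to a further pair of the class, the gap at B3LYP/def2-SVP carries over to B3LYP-D3(BJ)/def2-SVP as it is, within 0.8 kcal/mol in eight cases of ten; against a gap's 0.2 kcal/mol, a barrier's own median move is 0.3 kcal/mol: more, but not twice as much; what is counted is what the change of level does to a pair's gap, not the error of either level.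

Worked on this pair: a move of 0.1 kcal/mol, within the allowance of 0.8 kcal/mol; the order of the two holds, with the acetoxy member the lower at B3LYP/def2-SVP as at B3LYP-D3(BJ)/def2-SVP.

How often such an estimate holds was counted on some computed cases of the class; for further cases it may hold less often.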